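Which bonds have to be made and broken between the labelled atoms in `CC(=O)[CH:3]=[N+:7]=[N-:6].C[CH:4]=[S:8]>>CC(=O)[C@H:3]1[N:7]=[N:6][C@H:4](C)[S:8]1`, and what does the calculation give for the barrier of this step? As drawn, from left to right, this step is a 1,3-dipolar cycloaddition of a diazo compound to a thiocarbonyl group.

Two new bonds have to be made: C3-S8 forms and N6-C4 forms. Nothing is cut outright, and two drawn double bonds change instead: C3-N7 drops to a single bond, and S8-C4 drops to a single bond.

The diazo compound `CC(=O)[CH:3]=[N+:7]=[N-:6]` has its reacting end in the chain C3, N7, N6. C3 is doubly bonded to N7, and N7 is doubly bonded to N6. N7 bears the formal positive charge and N6 the formal negative charge. Besides N7, C3 carries one hydrogen and an acetyl group, whose carbonyl carbon is bonded directly to C3. The thiocarbonyl compound `C[CH:4]=[S:8]` has S8 doubly bonded to C4. S8 carries nothing else, and C4 carries one hydrogen and a methyl group. The two ends of the diazo unit, C3 and N6, meet the two ends of the thiocarbonyl unit: C3 is the end that takes sulfur, and N6 is the end that takes carbon.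

New in `CC(=O)[C@H:3]1[N:7]=[N:6][C@H:4](C)[S:8]1` is a ring of five atoms, in which S8 links C3 and C4 and a double bond joins N7 and N6. The formal charges are gone. C3 now bears a hydrogen, the acetyl group, N7 and S8; C4 bears a hydrogen, the methyl group, N6 and S8.

The geometries come from B3LYP-D3(BJ)/def2-SVP; the barriers, electronic energies in the gas phase, count from the separated molecules. From M06-2X/def2-TZVP to ωB97M-V/def2-TZVP this step's barrier goes from 9.4 kcal/mol to 8.8 kcal/mol: by -0.6 kcal/mol. Of its class 30 steps are computed alike: for them that move has a median of -1.0 kcal/mol, and eight of ten lie between -1.6 kcal/mol and -0.4 kcal/mol: this step lies inside that span. What to allow for on a next step of this class computed alike: 0.6 kcal/mol around the barrier at M06-2X/def2-TZVP with the class's median added, as in eight of ten or more of these steps. This step's own sum, 8.4 kcal/mol, misses its barrier at ωB97M-V/def2-TZVP by 0.4 kcal/mol: within the allowance; without the median added the miss is 0.6 kcal/mol; this step is one of the 30 steps counted.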